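I start with the drawing: `C1N(CCC(Oc2c3c(ccc2)ncnc3Nc2c3[c:4](OCO3)[cH:6][cH:7]c2Cl)C1)C.F[C:8](F)F>>O1[C:4]2C(OC1)=C(Nc1ncnc3c1c(OC1CCN(CC1)C)ccc3)C(Cl)=[CH:7][C@@H:6]2[C:8](F)(F)F`. The forecaster thought of an electrophilic radical meeting an enriched ring. The step is an attack of a small carbon radical at a carbon of a six-membered aromatic ring.

I read the labels before anything else. One bond forms, C6-C8. C8 carries three fluorines. C6 lies in the six-membered ring between C4 and C7. C4 bears an oxygen of the five-membered dioxole ring, and C7 stands next to the carbon that bears the chlorine. In the substrate C6 bears a hydrogen. In the product it bears that hydrogen and C8, and C4 is drawn as the radical carbon. That is the reading. I commit to it and move on.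

Now the forecaster's line on the energy. The forecaster reasoned that the two dioxole oxygens and the anilino nitrogen would enrich the pi system. It judged the chlorine a mild perturbation. It reasoned that charge transfer from the ring to the radical would lower the electronic barrier. The forecaster argued that the free energy barrier should depend mainly on the entropy lost when two molecules combine into one. It expected low modes in the transition state to offset part of that cost.

Next, its line on the forming bond. The forecaster expected a strongly exothermic step and an early transition state. It reasoned that the forming bond would remain long there. It thought the activated ring would push that bond slightly longer.

I keep two guesses in mind: the barrier and the C6-C8 length at the transition state. Now I need numbers. The origin of both energies and geometries is a neural network potential, OrbMol v2. Throughout, barriers count from the separate molecules, in gas-phase free energy (Grimme's treatment of low modes, at 298 K and 1 atm).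

How high is the step? The calculation arrives at a barrier that comes to 15.4 kcal/mol. The blind forecast of 10.5 kcal/mol for the barrier was 4.9 kcal/mol too low. The barrier is that of a single starting conformer.

Then the balance of the step. I write down a -9.6 kcal/mol reaction energy between the isolated, relaxed molecules of the two sides.

Now the ring around C6. I set the pictures side by side. For one ring bond I note C6-C4 measuring 1.37 Å at the reactant end, a C6-C4 distance of 1.40 Å at the saddle and a C6-C4 distance of 1.48 Å at the path's end. The other ring bond at C6 shows C7-C6 of length 1.40 Å at the path's reactant end, a C7-C6 distance of 1.42 Å in the transition state and a C7-C6 distance of 1.51 Å at the end of the path.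

Now the new bond itself. The computation returns C6-C8 measuring 1.53 Å at the end of the path and a C6-C8 distance of 2.19 Å in the transition state. The guess of 2.35 Å for C6-C8 turned out 0.16 Å too long. The potential stands in for ωB97M-V/def2-TZVPD. To match DFT on steps of this kind, the energy of the separated reactants was raised by four tenths of a kcal/mol.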